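`Cl[C:1]1=[CH:6]CC[CH:3]=[CH:4]1.C[C:5]#[C:7]C#N>>C[C:5]1=[C:7](C#N)[C@H:6]2CC[C@@H:3]1[CH:4]=[C:1]2Cl`

`C[C:1]1=[CH:6]CC[CH:3]=[CH:4]1.C[C:5]#[C:7]C#N>>C[C:1]1=[CH:4][C@@H:3]2CC[C@H:6]1[C:7](C#N)=[C:5]2C`

One class holds both reactions shown: taken from left to right as drawn, either one is a Diels-Alder reaction with an alkyne as the dienophile.

The single change between the two reactions is the group on C1: a chlorine atom in the chloro member, a methyl group in the methyl member. Two molecules stand on the left-hand side of each reaction. One is a six-membered carbon ring with double bonds between C1 and C6 and between C3 and C4, a single bond between C1 and C4, and two methylene groups linking C3 and C6. The other is an open-chain alkyne with a triple bond between C5 and C7, a methyl group on C5 and a cyano group on C7. One bicyclic molecule stands on the right-hand side. It has two new bonds, C6-C7 and C3-C5, and three bridges connect C3 and C6: the two methylene groups, C1 with C4, and C5 with C7. C6-C1 and C4-C3 each drop to a single bond, C1-C4 rises to a double bond, and the triple bond C7-C5 drops to a double bond. The changed group stands on C1 on both sides, an atom whose own ring bonds change. The new bonds end on C6, next to C1, and on C3, two bonds from C1 by way of C4.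

At neither level is a structure relaxed again: reactants and products stand as optimised at B3LYP-D3(BJ)/def2-SVP; a reaction energy is, for both members, the difference between the separate, relaxed molecules of the two sides, left-hand side subtracted from right-hand side; which member has the lower, that is the more negative, reaction energy is said only for differences above 1.0 kcal/mol; what is compared throughout is the electronic reaction energy in the gas phase.

The chloro member's reaction energy at B3LYP-D3(BJ)/def2-SVP amounts to -51.2 kcal/mol, the methyl member's to -52.6 kcal/mol; the difference comes to 1.4 kcal/mol, and the lower value belongs to the methyl member.

The reaction energies at ωB97M-V/def2-TZVP are -53.2 kcal/mol (the chloro member) and -54.8 kcal/mol (the methyl member); the difference comes to 1.6 kcal/mol, and the lower value belongs to the methyl member.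

The difference, the methyl member's reaction energy less the chloro member's, is what a formal exchange would cost or give: the methyl member's reaction forwards together with the chloro member's backwards.

The shifts from B3LYP-D3(BJ)/def2-SVP to ωB97M-V/def2-TZVP are -2.0 kcal/mol (the chloro member) and -2.2 kcal/mol (the methyl member); the difference reads -1.4 kcal/mol at B3LYP-D3(BJ)/def2-SVP and -1.6 kcal/mol at ωB97M-V/def2-TZVP and so changes by 0.2 kcal/mol.

The count for this class covers 112 pairs built from 157 reactions: the median shift of a reaction energy is 2.5 kcal/mol in size, the median change of a difference 0.5 kcal/mol; eight in ten differences change by 1.4 kcal/mol or less; a lower member can be named at B3LYP-D3(BJ)/def2-SVP in 92 pairs: at ωB97M-V/def2-TZVP the same member is lower in 81, the other in none, and the call is too close in 11; the pairs counted for the class include this pair.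

If a pair is a new one of this class, take the difference as it stands at B3LYP-D3(BJ)/def2-SVP and use that value at ωB97M-V/def2-TZVP: eight pairs out of ten stay within 1.4 kcal/mol; of the 92 ranked pairs the ranking survives in 81; a difference changes by 0.5 kcal/mol in the median, a reaction energy on its own shifts by 2.5 kcal/mol: at least twice as much; whether either level is right in itself, these counts do not say.

In this pair the difference changes by 0.2 kcal/mol, within the rule's 1.4 kcal/mol; the ranking is the same both times: the methyl member lies lower at B3LYP-D3(BJ)/def2-SVP and at ωB97M-V/def2-TZVP.

How often such an estimate holds was counted on some computed cases of the class; for further cases it may hold less often.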